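In `[CH:5]#[N+:6][CH2-:3].CCCC[C:4]#[CH:7]>>CCCC[C:4]1=[CH:7][CH2:3][N:6]=[CH:5]1`, which bonds do you have to make? Two: C5-C4 and C3-C7. The step drawn here, read from left to right, is a 1,3-dipolar cycloaddition of a nitrile ylide to an alkyne. Take the left side. The ylide `[CH:5]#[N+:6][CH2-:3]` is a chain of three heavy atoms, C5, N6 and C3, with a formal plus charge on N6 and a formal minus charge on C3; C5 holds one hydrogen and C3 holds two. Its partner `[CH:7]#[C:4]CCCC` is a terminal alkyne: the butyl chain stands on C4 and a hydrogen on C7. What do you get on the right? One neutral molecule, `CCCC[C:4]1=[CH:7][CH2:3][N:6]=[CH:5]1`, a five-membered ring with one nitrogen in it. Which bonds are gone? As drawn, none outright. C5-C4 joins the ylide's hydrogen-bearing end to the alkyne carbon with the butyl chain, and C3-C7 joins the methylene end to the alkyne carbon with the hydrogen. C4-C7, triple in the alkyne, is a double bond in the product, and the carbon-nitrogen triple bond of the ylide is a double bond there too. Energies, geometries and harmonic frequencies alike come from B3LYP-D3(BJ)/def2-SVP, gas phase; in this class two molecules become one; the two reaction energies told here are taken between the separate, relaxed molecules of the two sides, as the product side's energy less the reactant side's. This step has an electronic reaction energy of -91.5 kcal/mol; with zero-point energy it stands at -85.2 kcal/mol: a correction of +6.3 kcal/mol. Joining two molecules into one turns part of their free motion into vibrations; each vibration holds zero-point energy even at absolute zero, and the product side carries more of that energy. Across all classes, over 22,029 computed steps in which two molecules become one (none larger than 28 non-hydrogen atoms), +4.5 kcal/mol is the median correction, and from +3.4 kcal/mol to +5.6 kcal/mol lie four in five; for a step whose class is not counted, that gives: electronic reaction energy plus 4.5 kcal/mol, margin 1.1 kcal/mol. That count is mostly of cycloadditions, though, and a whole class of any kind can lie outside its margin. The 296 steps counted for this class have their median correction at +5.7 kcal/mol, and four in five of the corrections lie between +5.4 kcal/mol and +6.4 kcal/mol; this step's own correction lies inside that range. To estimate the reaction energy with zero-point energy of a further step of this class, add 5.7 kcal/mol to its electronic reaction energy and allow 0.7 kcal/mol, that range's farthest reach from its median; the margins told here describe the correction's spread, not the reaction energy's accuracy. Here the rule by the count of molecules yields -87.0 kcal/mol and the calculation -85.2 kcal/mol: a gap of 1.8 kcal/mol, outside that rule's margin of 1.1 kcal/mol. The class's rule on this step: -91.5 kcal/mol plus 5.7 kcal/mol gives -85.8 kcal/mol, 0.6 kcal/mol from the computed -85.2 kcal/mol, inside the class's margin of 0.7 kcal/mol; of the two the class's rule lands nearer.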